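Here is the step as drawn: `O=C1C(C)(C)C(=O)N([CH2:2]c2c(cccc2)Cl)O1.O=C1[N:6]([O:3])C(=O)c2ccccc12>>O=C1C(C(ON1[CH:2]c1c(cccc1)Cl)=O)(C)C.c12C(=O)[N:6]([OH:3])C(=O)c1cccc2`.

The forecaster's first thought was that the electrophilic oxygen of the phthalimide oxyl should pull a benzylic hydrogen off the substrate. It expected the carbon radical formed to spread into the chlorinated ring. It reasoned that the ring nitrogen should help that radical only in a limited way, with its lone pair tied up by the neighbouring carbonyl and drained by the ring oxygen. The forecaster expected the C2-H2 bond to be about as strong as the H2-O3 bond that forms. The forecaster reasoned that polar assistance would be weak because the oxygen radical and the carbon donor would both be short of electrons. It thought that a stabilised oxyl and the reorganisation needed at both carbon and oxygen would push the barrier up. The forecaster inferred a barrier from these points. For the transition state it pictured a hydrogen shared about evenly between C2 and O3. It argued that C2-H2 should be the longer of the two bonds because a carbon-hydrogen bond would be longer by nature than an oxygen-hydrogen bond.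

Now the drawing itself. In the substrate C2 carries two hydrogens, one of them H2, and it is bonded to the chlorinated ring and to the nitrogen of a five-membered ring. In the phthalimide oxyl O3 sits on N6. On the product side C2-H2 is lost and H2-O3 is a new bond.

The reaction is a hydrogen atom transfer to the phthalimide N-oxyl radical.

Anyone planning this step wants to know first how high the climb is. For what comes next, the scale is gas-phase electronic energy, from the two partners' complex. The geometries and energies come from the neural network potential OrbMol v2. The potential imitates ωB97M-V with def2-TZVPD. A small network taught on like steps at the potential's target DFT level adjusted the electronic energies and left the geometries unchanged.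

The calculation puts this step at a 25.4 kcal/mol barrier. The blind forecast of 13.0 kcal/mol for the barrier was 12.4 kcal/mol too low. Just one starting arrangement and conformer of the partners was followed.

Then come the lengths of the bonds in play. The bond N6-O3 is drawn single on both sides, and the optimised structures have N6-O3 at 1.25 Å at the start of the path, an N6-O3 distance of 1.32 Å in the transition structure and an N6-O3 distance of 1.37 Å at the path's end.

C2-H2 is the bond that breaks, with C2-H2 of length 1.09 Å at the path's reactant end and a C2-H2 distance of 1.32 Å at the transition state. The forecast of 1.30 Å for C2-H2 ended up 0.02 Å too short.

The forming bond H2-O3 comes in with H2-O3 at 0.97 Å at the end of the path and an H2-O3 distance of 1.22 Å in the transition state. The forecast of 1.20 Å for H2-O3 came out 0.02 Å too short. Zero-point energy is missing from the electronic energies, and a hydrogen moves in this step.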